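Start with the frontier orbital energies of the two molecules in this step: `C[Si](C)(C)C[NH2+:8][BH3-:4].[CH2:1]=[O:2]>>C[Si](C)(C)C[NH:8][BH2:4].[CH3:1][OH:2]`. Partner A is `[BH3-:4][NH2+:8]C[Si](C)(C)C`, which bears H4, B4, H8 and N8, and partner B is `[CH2:1]=[O:2]`, which bears C1 and O2. House convention for these notes: unless something else is named, an energy here is an electronic energy at ωB97M-V/def2-TZVP on geometries from B3LYP-D3(BJ)/def2-SVP in the gas phase, and a barrier is counted from the separated molecules. The calculation places the HOMO of partner A at -7.1 eV at B3LYP-D3(BJ)/def2-SVP and the LUMO of partner A at 0.2 eV at B3LYP-D3(BJ)/def2-SVP. The other molecule has the HOMO of partner B at -7.4 eV at B3LYP-D3(BJ)/def2-SVP and the LUMO of partner B at -1.3 eV at B3LYP-D3(BJ)/def2-SVP. Which filled-to-empty pairing across the two has the narrower gap? The gap from the HOMO of partner B to the LUMO of partner A at B3LYP-D3(BJ)/def2-SVP, 7.6 eV, is larger than the gap from the HOMO of partner A to the LUMO of partner B at B3LYP-D3(BJ)/def2-SVP, 5.9 eV.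

As drawn, from left to right, this step is a transfer of two hydrogens from an amine borane to a carbonyl group.

Now the drawn structures. In partner A, N8 is bonded to B4, and it carries a formal plus charge against a formal minus on B4. N8 holds two hydrogens, one of them H8, plus a methylene that leads to a silicon with three methyl groups. B4 holds three hydrogens, one of them H4. Partner B is just a carbon-oxygen double bond with two hydrogens on C1. Two bonds form: H4-C1 and H8-O2. Two break: B4-H4 and H8-N8. C1-O2 drops to a single bond. The formal charges are gone on the product side, and B4-N8 is drawn single on both sides.

Open questions: does everything happen in one go, how far has each bond come at the saddle point, which partner gives up charge, and what does bending each partner cost?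

A note on the bond numbers: charges are IAO charges and bond orders are Wiberg bond orders in the IAO basis, at B3LYP-D3(BJ)/def2-SVP. On the shape of the path, along the path the bonds change in one stage. The optimised saddle point has 1.42 Å for H8-O2 and 1.40 Å for H4-C1 and 1.11 Å for H8-N8 and 1.37 Å for B4-H4 at the transition state. The breaking bonds start from H8-N8 at 1.03 Å at the reactant end of the path and B4-H4 at 1.23 Å. The forming bonds end at H8-O2 at 0.97 Å at the product end of the path and H4-C1 at 1.11 Å.

How far has each one come? H4-C1 has made 44% of its change in bond order at the transition state, and B4-H4 has made 47% of its change in bond order. H8-O2 has made 23% of its change in bond order, and H8-N8 has made 23% of its change in bond order. B4-H4 and H4-C1 are about equally far along at the transition state. At the transition state, H8-O2 and H8-N8 are about equally far along. H4-C1 is further along than H8-N8 at the transition state. What about the two remaining bonds on my list? The saddle point shows C1-O2 with a bond order of 1.41 at the transition state and B4-N8 with a bond order of 0.90. Where does the saddle point lie between the two ends? On average the four forming and breaking bonds stand at 34% of their change in bond order. The transition state is early.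

Which partner gives electrons? Partner A has given up 0.29 e of charge at the transition state, and partner B has taken up 0.29 e of charge at the transition state. Oxygen has -0.36 e on O2 at the reactant end of the path, then -0.54 e on O2 at the transition state.

What does the bending cost? For the first molecule the calculation has an electronic distortion energy of partner A of 19.7 kcal/mol at B3LYP-D3(BJ)/def2-SVP in the gas phase. The carbonyl side needs an electronic distortion energy of partner B of 11.8 kcal/mol at B3LYP-D3(BJ)/def2-SVP in the gas phase. Next comes an electronic interaction energy of -35.6 kcal/mol between the two distorted partners at the transition state at B3LYP-D3(BJ)/def2-SVP in the gas phase.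

How high is the climb, then? The calculation gives the step a 3.5 kcal/mol barrier in electronic energy above the separated molecules at ωB97M-V/def2-TZVP//B3LYP-D3(BJ)/def2-SVP in the gas phase. And where does it end? The step closes with a -25.2 kcal/mol reaction energy in electronic energy between the separate, relaxed molecules of the two sides at ωB97M-V/def2-TZVP//B3LYP-D3(BJ)/def2-SVP in the gas phase.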